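`N[O:1][C:9](=O)[C@H:5](O)[CH:8]=O`

The labels O1, C5, C8 and C9 mark the bonds that have to be made and broken in `N[O:1][C:9](=O)[C@H:5](O)[CH:8]=O>>O=[C:9]=[CH:5]O.N[O:1][CH:8]=O`. In this step, as in every member of its class, a carbon-oxygen bond forms, a carbon-carbon bond breaks, a carbon-oxygen bond breaks and a carbon-carbon single bond becomes a double bond; the members are steps that start from one molecule, all from two public data sets and recomputed here. The class takes in which changing bonds share an atom and leaves out all else in a structure; in size the members go up to 10 non-hydrogen atoms.

C8-O1 is the bond to make, and C5-C8 and C9-O1 are the two to break. The reactant is an open chain of three carbons. C9 is a carbonyl carbon, and its single-bonded oxygen is O1, which bears an amino group. C5, the stereocentre, bears a hydroxyl group and one hydrogen. C8 is an aldehyde carbon, with its own hydrogen and its carbonyl oxygen. O1 changes partner, from C9 to C8. At the saddle point the reacting atoms O1, C9, C5 and C8 form a ring of four atoms. The one molecule gives two. One product is a ketene: C5-C9 rises to a double bond, C9 now bears just its carbonyl oxygen, and C5 is no longer a stereocentre. The other product holds the new C8-O1 bond: a formate in which C8 bears O1, and O1 its amino group.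

The two barriers told here count from the minimum at the reactant end of the path; in this class one molecule passes through the saddle point; all at B3LYP-D3(BJ)/def2-SVP in the gas phase, the geometries and harmonic frequencies too. To the electronic barrier is added the change in zero-point energy, the energy that a molecule's vibrations keep even at absolute zero. This step's barrier: 65.7 kcal/mol in electronic energy, 63.3 kcal/mol with zero-point energy; the correction is -2.4 kcal/mol. Counted over 325 of the class's steps, the correction has a median of -3.1 kcal/mol; the middle four fifths reach from -4.3 kcal/mol to -2.0 kcal/mol; the step told here lies inside that range. Taking 3.1 kcal/mol off the electronic barrier of each of these steps gave the one with zero-point energy to within 1.2 kcal/mol in at least four cases in five: the margin to keep. Checked on this step itself: 62.6 kcal/mol from the rule, 63.3 kcal/mol from the calculation, a distance of 0.7 kcal/mol, inside the margin.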